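Student: For `C[Si](C)(C)[N:8]=[N+:7]=[N-:4].C[C:3]([N+](=O)[O-])=[CH2:6]>>C[Si](C)(C)[N:8]1[N:7]=[N:4][CH2:6][C@:3]1(C)[N+](=O)[O-]`, how high is the barrier, and what does the transition state look like?

Tutor: Looking at nothing but the structures, the forecaster thought that the nitro group would make the alkene strongly electron-poor, so that the azide would donate into it. Keep that thought in mind for a moment, and let us read the drawing together before we follow it any further.

As drawn, from left to right, this step is a 1,3-dipolar cycloaddition of an azide to an alkene. Partner A is `C[Si](C)(C)[N:8]=[N+:7]=[N-:4]`, which bears N4, N7 and N8, and partner B is `[CH2:6]=[C:3](C)[N+](=O)[O-]`, which bears C3 and C6. On partner A, N8 carries the trimethylsilyl group, N7 is the middle nitrogen and N4 is the open end. On partner B, C3 carries the methyl group and the nitro group, and C6 is a methylene end. Two bonds form, N8-C3 and N4-C6. Meanwhile C3-C6 drops to a single bond, and so does N8-N7. The product carries a five-membered ring.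

Now back to the forecaster's line of thought. The forecaster reasoned that the empty orbital of the alkene would be concentrated on C6. It reasoned, mistakenly, that the filled orbital of the azide would have its largest coefficient on N4; in an azide that coefficient is on the substituted nitrogen, here N8. The forecaster expected N4-C6 to be the more developed bond at the transition state. N8-C3 was expected to stay much longer. The forecaster argued that C3 would be electronically the less favourable end. It judged that the methyl and nitro groups on C3 and the silyl group on N8 would keep that bond back as well.

For the height of the barrier, the forecaster reasoned that the azide would have to bend and the alkene would have to pyramidalize. It expected the nitro group to lower the barrier, and it expected the silyl group to raise the donor capacity of the azide. The forecaster assumed that the binding in the complex of the two partners would add to the climb. The forecaster guessed a figure for the barrier and a length for each of the two new bonds. The forecaster concluded that the transition state would be early, because the step should be exothermic and the bonds should still be long.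

Let us now go through the calculation, one question at a time. The opening question is how many stages the path has. The path has a single stage.

Next come the two new bonds at the saddle point, taking the methylene end of partner B to begin with. The optimised structure has an N4-C6 distance of 1.97 Å at the transition state. The forecast of 2.10 Å for N4-C6 was 0.13 Å too long, which counts as a hit. Turning to the bond at the carbon that bears the nitro group, the computed geometry has an N8-C3 distance of 2.13 Å. The forecast of 2.60 Å for N8-C3 was 0.47 Å too long. For comparison, the finished ring ends up with an N4-C6 distance of 1.47 Å at the product end of the path and an N8-C3 distance of 1.45 Å.

Distances are one way to look at these bonds, and bond orders are another. The charges are IAO charges and the bond orders are of Wiberg's kind, in the IAO basis, at B3LYP-D3(BJ)/def2-SVP. The forming bonds carry a bond order of 0.48 for N4-C6 at the transition state and a bond order of 0.34 for N8-C3. The bonds of the two partners themselves show a bond order of 1.50 for N8-N7, a bond order of 1.42 for C3-C6 and a bond order of 2.01 for N7-N4. Measured against the whole path, N4-C6 stands at 47% of its change in bond order, and N8-C3 stands at 33% of its change in bond order. The two forming bonds have made 40% of their change in bond order on average. On the position of the saddle point along the path, the blind forecast that the transition state would be early does not hold: the transition state is central.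

That leaves the energies, which is where your question began. Unless the sentence names something else, read every energy as electronic energy at ωB97M-V/def2-TZVP on geometries from B3LYP-D3(BJ)/def2-SVP in the gas phase and every barrier as measured from the complex of the two partners. Each partner has to change its shape to reach the saddle point, and that has a price. The electronic distortion energy of partner A at B3LYP-D3(BJ)/def2-SVP in the gas phase, 26.3 kcal/mol, is larger than that of partner B, 11.3 kcal/mol. On the other side of the ledger stands an electronic interaction energy of -26.2 kcal/mol between the two distorted partners at the transition state at B3LYP-D3(BJ)/def2-SVP in the gas phase. The 26.3 kcal/mol of electronic energy to distort partner A, the 11.3 kcal/mol of electronic energy to distort partner B and the electronic interaction energy of -26.2 kcal/mol between them add up to the barrier of 11.4 kcal/mol in electronic energy above the separated molecules at B3LYP-D3(BJ)/def2-SVP in the gas phase.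

Two figures remain before your question is answered. The two ends of the path are separated by a -18.6 kcal/mol reaction energy at ωB97M-V/def2-TZVP//B3LYP-D3(BJ)/def2-SVP in the gas phase, in electronic energy, between the minima at the two ends of the path. And for the climb you asked about, the calculation arrives at a barrier of 26.2 kcal/mol at ωB97M-V/def2-TZVP//B3LYP-D3(BJ)/def2-SVP in the gas phase, in electronic energy, above the complex of the two partners. The blind forecast of 17.0 kcal/mol for the barrier in electronic energy above the complex of the two partners at ωB97M-V/def2-TZVP//B3LYP-D3(BJ)/def2-SVP in the gas phase was 9.2 kcal/mol too low.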